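Question: when the four-membered ring of `CO[C:6]1=[N:2][C:4](C)(C)[NH:1]1` opens to `[H]/[N:1]=[C:6](/[N:2]=[C:4](C)C)OC`, how high is the barrier, how long is C4-N1 at the saddle point, and where on the path does that saddle point lie?

The forecaster pictured the step as a four-electron ring opening, the nitrogen counterpart of an all-carbon four-membered ring with one double bond opening to a conjugated chain. It reasoned that the electrons of the stretching sigma bond would flow into a new pi bond toward C6, while the existing pi bond would shift along toward C4. The forecaster expected both ends of the opening bond to rotate as this happens. The two methyl groups on C4 were thought to steady that carbon as it flattens and turns electron-poor. The methoxy group on C6 was expected to feed the growing pi bond and to ease the reorganisation across C6. The forecaster argued that a rearrangement of sigma into pi electrons with rotation at both ends should still carry a cost of its own, and that the nitrogen atoms and the donor groups should bring it below that of the all-carbon ring. For the breaking bond the forecaster expected a stretch to a point partway between the intact bond and separated atoms. It judged that the step should run clearly downhill, but that the electronic reorganisation should weigh against this. The forecaster concluded that the saddle point would be central.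

The drawn structures fix what must happen. The ring consists of C6, N2, C4 and N1. C4-N1 breaks, and the ring becomes an open chain. C4-N2 rises to a double bond, C6-N2 drops to a single bond, and N1-C6 rises to a double bond.

For the geometry, the calculation gives a C4-N1 distance of 1.52 Å at the reactant end of the path and a C4-N1 distance of 2.09 Å at the transition state. As to the course of the opening, the path runs in one stage, and the saddle point carries a single imaginary frequency of 458i cm-1. For the electronic side a convention is needed: by bond order is meant the Wiberg bond order in the IAO basis, by charge the IAO charge. The calculation then gives a bond order of 0.39 for C4-N1 at the transition state, and C4-N1 stands at 61% of its change in bond order. The other three ring bonds show a bond order of 1.28 for C4-N2, a bond order of 1.35 for C6-N2 and a bond order of 1.42 for N1-C6. On the carbon end of the opening bond the calculation finds 0.28 e on C4 at the reactant end of the path and 0.36 e on C4 at the transition state. On the nitrogen end it finds -0.41 e on N1 at the reactant end of the path and -0.56 e on N1 at the transition state.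

Now the energies, for which the level is B3LYP-D3(BJ)/def2-SVP in the gas phase and the energies are given in electronic energy, unless something else is named; a barrier is counted from the minimum at the reactant end of the path. The calculation gives a barrier of 22.9 kcal/mol in electronic energy above the minimum at the reactant end of the path at B3LYP-D3(BJ)/def2-SVP in the gas phase. For the whole step it gives a reaction energy of -11.4 kcal/mol in electronic energy between the minima at the two ends of the path at B3LYP-D3(BJ)/def2-SVP in the gas phase.

On the barrier: the blind forecast of 28.0 kcal/mol for the barrier in electronic energy above the minimum at the reactant end of the path at B3LYP-D3(BJ)/def2-SVP in the gas phase came out 5.1 kcal/mol too high. On the length of the breaking bond: the blind forecast of 2.05 Å for C4-N1 at the transition state came out 0.04 Å too short, which counts as a hit. On the position of the saddle point: the blind forecast that the transition state would be central does not hold: the saddle point is late.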